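`C/[N+:3]([CH2-:9])=[CH:5]\c1ccc([N+](=O)[O-])cc1.Cl[C:8]#[CH:2]`

How far does the barrier of this ring closure shift when the group on C5 is changed from 4-nitrophenyl to acetyl?

The 4-nitrophenyl member runs as `C/[N+:3]([CH2-:9])=[CH:5]\c1ccc([N+](=O)[O-])cc1.Cl[C:8]#[CH:2]>>C[N:3]1[CH2:9][C:8](Cl)=[CH:2][C@H:5]1c1ccc([N+](=O)[O-])cc1`. The acetyl member keeps the same second molecule, `C#CCl`, and runs as `C/[N+:3]([CH2-:9])=[CH:5]\[C:4](C)=O.Cl[C:8]#[CH:2]>>C[N:3]1[CH2:9][C:8](Cl)=[CH:2][C@@H:5]1[C:4](C)=O`. In both, the chain C9, N3, C5 meets the two carbons C8 and C2 of the triple bond. Two bonds form: C5-C2 and C9-C8. Each drawn product holds a five-membered ring. The methyl group on N3 and the chlorine on C8 are common to both reactions.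

The one change sits directly on C5, an atom that gains a bond. In the acetyl member the atom attached to C5 is the carbonyl carbon C4; in the 4-nitrophenyl member it is a ring carbon, with the nitro group at the para position of that ring. C9 stands two bonds from C5, through N3.

That placing opens several questions. How high is the barrier in each member? At the transition state, how far has C5-C2, the bond at the changed atom, come in each member, and how far has C9-C8, at the other end of the chain? Where does each reaction end?

Unless something else is named, an energy here is an electronic energy at ωB97M-V/def2-TZVP on geometries from B3LYP-D3(BJ)/def2-SVP in the gas phase and a barrier is counted from the separated molecules. On the barrier, going from the acetyl member to the 4-nitrophenyl member lowers the barrier in electronic energy above the separated molecules at ωB97M-V/def2-TZVP//B3LYP-D3(BJ)/def2-SVP in the gas phase by 3.8 kcal/mol, from 4.3 kcal/mol to 0.5 kcal/mol.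

The transition states come next. C5-C2 ends on the atom that carries the changed group. Then comes C9-C8, at the other end of the chain. By bond order is meant the Wiberg bond order in the IAO basis, at B3LYP-D3(BJ)/def2-SVP. On the position of the saddle point, the transition state is early in both members. For C5-C2, for C9-C8 and for the pair of them, the two members are about the same in the mean share of their change in bond order that the two forming bonds have made, the share of its change in bond order that C5-C2 has made, the share of its change in bond order that C9-C8 has made and the synchronicity, all at the transition state. Inside the 4-nitrophenyl member, C9-C8 and C5-C2 are about equally far along at the transition state of the 4-nitrophenyl member.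

The path ends at the drawn products, each with its ring closed and its chlorine on C8. At that end, the reaction energy in electronic energy between the separate, relaxed molecules of the two sides at ωB97M-V/def2-TZVP//B3LYP-D3(BJ)/def2-SVP in the gas phase for the acetyl member, -82.6 kcal/mol, is higher than that for the 4-nitrophenyl member, -94.1 kcal/mol.

One further pair of barriers belongs beside the first: the barrier in electronic energy above the separated molecules at B3LYP-D3(BJ)/def2-SVP in the gas phase for the 4-nitrophenyl member, -1.0 kcal/mol, is lower than that for the acetyl member, 1.5 kcal/mol.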